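The reaction as drawn is `Fc1cccc([C:2]#[N+:3][O-:1])c1.N#C[C:9]#[C:5]C#N>>N#C[c:9]1[c:2](-c2cccc(F)c2)[n:3][o:1][c:5]1C#N`. The alkyne `N#C[C:9]#[C:5]C#N` carries a cyano group on each of its carbons, C9 and C5. The nitrile oxide `[O-:1][N+:3]#[C:2]c1cccc(F)c1` carries an aryl ring on C2, and C2 is joined to N3, which bears O1. Two bonds form, C2-C9 and O1-C5. C2-N3 and C9-C5 are drawn as triple bonds on the left and as ring bonds on the right.

What is changed between the two reactions? The second member starts from `COc1ccc([C:2]#[N+:3][O-:1])cc1`, with the same alkyne. The group on C2 is 3-fluorophenyl in one member and 4-methoxyphenyl in the other. It sits on an atom that forms a new bond. The fluorine stands meta and the methoxy group para to the ring carbon bound to C2, both away from the reacting atoms.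

What should that swap do to the barrier? The forecaster reasoned that the two cyano groups would make the alkyne the acceptor, taking electrons from the filled orbital of the dipole. It reasoned that anything pushing density onto the dipole would lower the barrier, and that anything withdrawing density would raise it. The para methoxy group should push density through the ring into C2. The meta fluorine should pull density away from C2 and weaken that interaction. It reasoned that the ring would pass the effect on to C2 in weakened form. The forecaster expected the 4-methoxyphenyl member to have the lower barrier and guessed a figure for the gap.

What follows is electronic energy at ωB97M-V/def2-TZVP on geometries from B3LYP-D3(BJ)/def2-SVP in the gas phase, with each barrier counted from the separated molecules, wherever nothing else is named. Concerning the direction of the effect, the blind forecast that the 4-methoxyphenyl member would have the lower barrier holds: the barrier in electronic energy above the separated molecules at ωB97M-V/def2-TZVP//B3LYP-D3(BJ)/def2-SVP in the gas phase for the 4-methoxyphenyl member, 8.5 kcal/mol, is lower than that for the 3-fluorophenyl member, 10.5 kcal/mol. The blind forecast of 1.5 kcal/mol for the gap by which the 4-methoxyphenyl member would lie below the other, both barriers taken in electronic energy above the separated molecules at ωB97M-V/def2-TZVP//B3LYP-D3(BJ)/def2-SVP in the gas phase, came out 0.5 kcal/mol too small, which counts as a hit. The calculation finds that the barrier in electronic energy above the separated molecules at ωB97M-V/def2-TZVP//B3LYP-D3(BJ)/def2-SVP in the gas phase of the 3-fluorophenyl member lies 2.0 kcal/mol above that of the 4-methoxyphenyl member.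

What do the two transition states look like? Bond orders are Wiberg bond orders in the IAO basis, at B3LYP-D3(BJ)/def2-SVP. The bond to ask about is C2-C9, at the carbon that bears the changed group, and then O1-C5 at the other end of the chain. Across the pair, the two members are about the same in the C2-C9 distance, the O1-C5 distance, the share of its change in bond order that C2-C9 has made and the share of its change in bond order that O1-C5 has made, all at the transition state. Within the 4-methoxyphenyl member, O1-C5 and C2-C9 are about equally far along at the transition state of the 4-methoxyphenyl member. On the position along the path, the transition state is early in both members.

Where does the step end? The 4-methoxyphenyl member arrives at `COc1ccc(-c2noc(C#N)c2C#N)cc1` and the 3-fluorophenyl member at `N#Cc1onc(-c2cccc(F)c2)c1C#N`. For these two products, the reaction energy in electronic energy between the separate, relaxed molecules of the two sides at ωB97M-V/def2-TZVP//B3LYP-D3(BJ)/def2-SVP in the gas phase for the 4-methoxyphenyl member, -83.0 kcal/mol, and that for the 3-fluorophenyl member, -82.5 kcal/mol, are about the same.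

How much does the barrier difference hang on the method? For comparison, the barrier in electronic energy above the separated molecules at B3LYP-D3(BJ)/def2-SVP in the gas phase for the 3-fluorophenyl member, 8.4 kcal/mol, is higher than that for the 4-methoxyphenyl member, 6.3 kcal/mol.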